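Which bonds are new and which are gone in the step `CC(C)[C:3]#[N+:5][O-:7].C[C:2]#[CH:4]>>CC(C)[c:3]1[n:5][o:7][cH:4][c:2]1C`? The ring of atoms in which the bonds change runs C3, N5, O7, C4, C2 and back to C3, and it is the five-membered ring of the product `C[c:2]1[cH:4][o:7][n:5][c:3]1C(C)C`. The step drawn here, read from left to right, is a 1,3-dipolar cycloaddition of a nitrile oxide to an alkyne. On the left stand two molecules. `CC(C)[C:3]#[N+:5][O-:7]` is the nitrile oxide: C3 carries an isopropyl group and is triply bonded to N5, which bears a positive formal charge, and O7 bears a negative one. `[CH:4]#[C:2]C` is the alkyne: C2 carries a methyl group, C4 a hydrogen, and C2-C4 is a triple bond. On the right stands one molecule. Two bonds are new: C3-C2 forms between the two carbons that carry the alkyl groups, and O7-C4 forms between the oxygen and the carbon that carries the hydrogen. No bond breaks as drawn. C3-N5 and C2-C4, drawn triple on the left, are ring bonds of the product, and the isopropyl and methyl groups stand on neighbouring ring atoms. The formal charges on N5 and O7 are absent from the product. In this class two molecules become one; both reaction energies are taken between the separate, relaxed molecules of the two sides, the reactant side's energy being taken off the product side's; a single level serves throughout, B3LYP-D3(BJ)/def2-SVP in the gas phase, for geometries and harmonic frequencies too; 298.15 K, every species an ideal gas at 1 atm. A correction of +17.6 kcal/mol leads from this step's reaction energy of -79.0 kcal/mol in electronic energy to -61.4 kcal/mol in free energy. By itself the entropy term is +14.1 kcal/mol: of two molecules' translation and rotation only one molecule's is left in the product; the remaining +3.5 kcal/mol of the correction comes from zero-point energy and thermal enthalpy. Taking every class together, over 22,021 computed steps in which two molecules become one, none larger than 28 non-hydrogen atoms, around a median of +18.1 kcal/mol, four in five of the corrections lie from +16.1 kcal/mol to +19.7 kcal/mol; where no class is known, add 18.1 kcal/mol to the electronic reaction energy and keep a margin of 2.0 kcal/mol. That count is mostly of cycloadditions, though, and a whole class of any kind can lie outside its margin, often at about 15 kcal/mol. Counting this class alone, 231 steps give a median correction of +18.6 kcal/mol, four in five between +17.1 kcal/mol and +20.4 kcal/mol; this step's own correction lies inside that range. The reaction energy in free energy of a further step of this class is estimated by its electronic reaction energy plus 18.6 kcal/mol, the margin being 1.8 kcal/mol, that range's farthest reach from its median; neither margin says how accurate a reaction energy is at this level: each measures the spread of the correction. For this step the count of molecules alone leads to -60.9 kcal/mol, the calculation to -61.4 kcal/mol: a gap of 0.5 kcal/mol, inside the count's margin of 2.0 kcal/mol. With the class's median instead, -79.0 kcal/mol plus 18.6 kcal/mol makes -60.4 kcal/mol, 1.0 kcal/mol away from the computed -61.4 kcal/mol, inside the class's margin of 1.8 kcal/mol; the nearer estimate is the coarser one.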